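How high is the barrier in this step: `c12c3[C@H](Oc4ccc(c(O)c4C1=O)CC=C(C)C)[C@H](COc3c(C)[c:8]c2OC[CH:7]=[CH2:6])C(C)(O)C>>[c:8]12c(C)c3OC[C@H](C(C)(C)O)[C@H]4Oc5ccc(c(O)c5C(=O)c(c34)c1OC[CH:7][CH2:6]2)CC=C(C)C`?

Reading the left side first: C8 is the ring carbon with the open valence, the radical centre, and it carries no hydrogen. One of its ring neighbours bears the methyl group, and the other bears the ether oxygen. That oxygen carries a methylene group, then C7, then C6, a methylene end joined to C7 by a double bond. On the right side, C8 is bonded to C6 and the radical sits on C7. One new bond, C6-C8, forms, and no bond is drawn as breaking. C6-C7 drops to a single bond. The ketone and the hydroxyl groups lie in the rings beyond, bonded to none of the reacting atoms.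

Read left to right, the step is a six-membered ring closure by an aryl radical onto an allyl group.

Open questions for later me: how close are C6 and C8 in the transition state, how far has C6-C7 stretched there, and what does the step cost?

On the alkene side, the computation shows a C6-C7 distance of 1.32 Å at the path's start. For the closing ring, the geometry shows C6-C8 at 2.33 Å at the saddle and C6-C7 at 1.35 Å in the transition state. The finished ring has C6-C8 at 1.51 Å at the path's end and C6-C7 at 1.48 Å at the path's end.

Now the energies. Geometries and energies were computed with OrbMol v2, which is a neural network potential. For these notes, barriers count from the minimum at the start of the path, in gas-phase electronic energy. The closure costs a 3.8 kcal/mol barrier. The step comes with a reaction energy of -40.1 kcal/mol, between the path's two minima. The path was traced from one initial conformer. The potential was trained to match ωB97M-V with def2-TZVPD.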